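`COC(=O)c1ccc([C:6]#[N+:3][CH-:4][C:9](C)=[CH2:1])cc1>>COC(=O)c1ccc([C:6]2=[N:3][CH:4]=[C:9](C)[CH2:1]2)cc1`

`CC(C)(C)[C:6]#[N+:3][CH-:4][C:9](C)=[CH2:1]>>CC(C)(C)[C:6]1=[N:3][CH:4]=[C:9](C)[CH2:1]1`

Taken from left to right as drawn, the one reaction is a 1,5-electrocyclisation of a C-vinyl nitrile ylide and so is the other.

Both members start from the same open chain: C6 is triply bonded to N3, N3 is joined to C4, C4 is joined to C9, and C9, which bears a methyl group, is doubly bonded to the methylene end C1. On the left-hand side of each reaction, N3 carries a formal plus charge and C4 a formal minus charge. The right-hand side of each reaction is a neutral five-membered ring. Its atoms are C6, N3, C4, C9 and C1, and C6-C1 is the new bond that closes it. C4-C9 rises to a double bond, and C9-C1 drops to a single bond. The triple bond C6-N3 is a double bond on the right-hand side. As drawn, no bond breaks.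

The one group that is changed is the group on C6. In the 4-(methoxycarbonyl)phenyl member, a benzene ring is joined to C6 through one of its carbons, and the methyl ester stands further off, on the opposite carbon of that ring. In the tert-butyl member, C6 is joined to a carbon carrying three methyl groups. On the left-hand side the group stands on the triply bonded C6. On the right-hand side it stands on the ring atom C6, which holds both C6-C1 and C6-N3.

Right-hand side less left-hand side, taken between the reactant and the product, each at its lowest located minimum: that is either member's reaction energy; the level B3LYP-D3(BJ)/def2-SVP and the gas phase are common to the four reaction energies; lower means more negative or less positive, and a lower member is named only where the two differ by more than 1.0 kcal/mol; structures are not part of the comparison: reactants and products are those of B3LYP-D3(BJ)/def2-SVP, and so are the harmonic frequencies; free energy is meant at 298.15 K, with each molecule as an ideal gas at 1 atm.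

For the reaction energy in electronic energy the calculation returns -43.3 kcal/mol for the 4-(methoxycarbonyl)phenyl member and -40.1 kcal/mol for the tert-butyl member; the 4-(methoxycarbonyl)phenyl member's reaction energy is the lower of the two, by 3.2 kcal/mol.

In free energy the 4-(methoxycarbonyl)phenyl member shows a reaction energy of -39.4 kcal/mol, the tert-butyl member one of -37.2 kcal/mol: the 4-(methoxycarbonyl)phenyl member is lower in reaction energy by 2.2 kcal/mol.

On paper, the tert-butyl member's reaction forwards and the 4-(methoxycarbonyl)phenyl member's backwards add up to an exchange, whose energy is the tert-butyl member's reaction energy less the 4-(methoxycarbonyl)phenyl member's.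

The shifts from electronic energy to free energy are +3.9 kcal/mol (the 4-(methoxycarbonyl)phenyl member) and +2.9 kcal/mol (the tert-butyl member); the difference reads +3.2 kcal/mol in electronic energy and +2.2 kcal/mol in free energy and so changes by 1.0 kcal/mol.

From 98 reactions of this class 112 pairs were formed and counted: one reaction energy shifts by 3.9 kcal/mol and a pair's difference by 0.6 kcal/mol (median sizes); in eight pairs out of ten the difference changes by 1.1 kcal/mol at most; of 81 pairs with a lower member in electronic energy, that member is still the lower in free energy in 78, the other one in none, and the call is too close in 3; this pair is part of that count.

In the case of one more pair from this class, no correction is applied: the difference in electronic energy is taken over in free energy, and eight times out of ten that misses by 1.1 kcal/mol or less; the ranking is kept in 78 of 81 ranked pairs; the 0.6 kcal/mol of a difference compares with 3.9 kcal/mol for a reaction energy on its own: at least double; what is measured is the change of the kind of energy, not the error of the harmonic treatment.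

The rule, applied to this pair, misses by 1.0 kcal/mol, within the 1.1 kcal/mol allowed; in electronic energy as in free energy, the lower reaction energy belongs to the 4-(methoxycarbonyl)phenyl member.

How often such an estimate holds was counted on some computed cases of the class; for further cases it may hold less often.

With the geometries unchanged, a better level, ωB97M-V/def2-TZVP, gives electronic reaction energies of -51.0 kcal/mol for the 4-(methoxycarbonyl)phenyl member and -48.7 kcal/mol for the tert-butyl member.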